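I list the bonds that have to change, and I read them off the drawing: `c1cc([C@@H:4]2[N:8]=[CH:7][CH2:5]2)co1>>c1cc(/[CH:4]=[N:8]/[CH:7]=[CH2:5])co1`. C5-C4 breaks. N8-C4 rises to a double bond. C5-C7 rises to a double bond. C7-N8 drops to a single bond. That is my whole list of changes. The left structure has a ring of four atoms. The right structure has lost that ring. C4, N8, C7 and C5 stand there in an open chain, with double and single bonds in turn. The furan ring stays on C4 throughout. C5 keeps its two hydrogens and becomes a methylene end. Every hydrogen stays on its own atom.

As drawn, from left to right, this step is a four-electron ring opening of a 1-azetine.

I set my questions now. How high does the barrier stand? From which point do I count it? How far does the number move when I keep the geometries and change the level? How far does it move in a continuum medium? And where does the step end in energy?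

I need an energy now, so I fix the terms. The level is ωB97M-V/def2-TZVP//B3LYP-D3(BJ)/def2-SVP in the gas phase and the energies are given in electronic energy, unless something else is named; a barrier is counted from the reactant at its lowest located minimum.

I take the main number. The step has a barrier of 30.1 kcal/mol in electronic energy above the reactant at its lowest located minimum at ωB97M-V/def2-TZVP//B3LYP-D3(BJ)/def2-SVP in the gas phase.

Next comes the starting point. One molecule goes in and one comes out, so there is one reactant to count from. The path has its own end on the reactant side, and for that end I write down a barrier of 30.1 kcal/mol in electronic energy above the minimum at the reactant end of the path at ωB97M-V/def2-TZVP//B3LYP-D3(BJ)/def2-SVP in the gas phase.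

I move on to the level, and I hold the structures still. In the calculation, with the saddle point and the minima on both sides kept as optimised at B3LYP-D3(BJ)/def2-SVP, the barrier in electronic energy above the reactant at its lowest located minimum in the gas phase comes to 26.1 kcal/mol at B3LYP-D3(BJ)/def2-SVP, 29.6 kcal/mol at M06-2X/6-311+G(d,p), 31.8 kcal/mol at ωB97X-D/def2-SVP and 30.1 kcal/mol at ωB97M-V/def2-TZVP.

I measure each shift against the level of the geometries. In electronic energy in the gas phase, the change from B3LYP-D3(BJ)/def2-SVP to M06-2X/6-311+G(d,p)//B3LYP-D3(BJ)/def2-SVP raises the barrier, counted from the reactant at its lowest located minimum, by 3.5 kcal/mol. I take the second comparison straight away. In electronic energy in the gas phase, the change from B3LYP-D3(BJ)/def2-SVP to ωB97X-D/def2-SVP//B3LYP-D3(BJ)/def2-SVP raises the barrier, counted from the reactant at its lowest located minimum, by 5.7 kcal/mol.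

The continuum media come last, and I go through them one model at a time. Going from the gas phase to a conductor-like polarizable continuum model of acetonitrile at B3LYP-D3(BJ)/def2-SVP, in electronic energy, moves the barrier, counted from the reactant at its lowest located minimum, by 0.3 kcal/mol, which counts as about the same. Its partner model is next. Going from the gas phase to the SMD (solvation model based on density) continuum model of acetonitrile at B3LYP-D3(BJ)/def2-SVP, in electronic energy, raises the barrier, counted from the reactant at its lowest located minimum, by 1.2 kcal/mol. I change the medium now. Going from the gas phase to a conductor-like polarizable continuum model of toluene at B3LYP-D3(BJ)/def2-SVP, in electronic energy, moves the barrier, counted from the reactant at its lowest located minimum, by 0.1 kcal/mol, which counts as about the same. One model remains. Going from the gas phase to the SMD (solvation model based on density) continuum model of toluene at B3LYP-D3(BJ)/def2-SVP, in electronic energy, moves the barrier, counted from the reactant at its lowest located minimum, by 1.0 kcal/mol, which counts as about the same.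

Now I follow the step to its end, the open chain on the right of the drawing. The calculation gives a reaction energy in electronic energy between the minima at the two ends of the path at B3LYP-D3(BJ)/def2-SVP in the gas phase that comes to -12.7 kcal/mol. The path also has a reaction energy in electronic energy between the minima at the two ends of the path at ωB97M-V/def2-TZVP//B3LYP-D3(BJ)/def2-SVP in the gas phase that comes to -6.8 kcal/mol.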